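`C1CC1[C:5]#[N+:1][O-:4].CC[C:9]#[C:7]C>>CC[c:9]1[c:5](C2CC2)[n:1][o:4][c:7]1C`

`CC(C)[C:5]#[N+:1][O-:4].CC[C:9]#[C:7]C>>CC[c:9]1[c:5](C(C)C)[n:1][o:4][c:7]1C`

Each of the two reactions drawn here, read from left to right, is a 1,3-dipolar cycloaddition of a nitrile oxide to an alkyne.

The single change between the two structures is the group on C5. The cyclopropyl member carries a three-membered carbon ring there; the isopropyl member carries a carbon bearing two methyl groups. That group stands directly on a reacting atom: C5 gains a bond in the reaction. Everything else in the drawings is shared. In each member one molecule is a nitrile oxide, a chain of C5, N1 and O4 with C5 triply bonded to N1, a formal positive charge on N1 and a formal negative charge on O4. The other molecule, identical in the two members, is an unsymmetrical alkyne, with C7 and C9 triply bonded to each other, a methyl group on C7 and an ethyl group on C9. Two bonds form, C5-C9 and O4-C7, and no bond is drawn as breaking. The new bonds join the two molecules into a five-membered ring, which runs O4, N1, C5, C9, C7 and back to O4. The triple bonds C5-N1 and C9-C7 of the reactants end up as ring bonds. Each product is an isoxazole with the methyl group on C7, the ethyl group on C9 and the member's own group on C5.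

At 1.0 kcal/mol or less a gap counts as too close to call; the geometries come from B3LYP-D3(BJ)/def2-SVP for both kinds of energy, the harmonic frequencies from the same level; every barrier below is computed at B3LYP-D3(BJ)/def2-SVP in the gas phase; for either member a barrier is the height above the separated molecules; 298.15 K and 1 atm, ideal gas, are the conditions of the free energies; the free energy, unlike the electronic energy, counts that two separate molecules give up free motion to reach one saddle point.

For the cyclopropyl member the barrier in electronic energy is 11.7 kcal/mol, for the isopropyl member it is 12.1 kcal/mol: 0.4 kcal/mol apart, and so too close to call.

The cyclopropyl member comes to a barrier of 26.0 kcal/mol in free energy, the isopropyl member to one of 27.7 kcal/mol; between the two lies a gap of 1.7 kcal/mol, the cyclopropyl member being the lower.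

Between electronic energy and free energy the two barriers move by +14.3 kcal/mol (the cyclopropyl member) and +15.6 kcal/mol (the isopropyl member); the isopropyl member's barrier less the cyclopropyl member's makes a gap of +0.4 kcal/mol before the change and of +1.7 kcal/mol after, a move of 1.3 kcal/mol.

With 182 pairs of 139 reactions of this class counted, a barrier's move has a median size of 12.2 kcal/mol, a gap's move one of 0.6 kcal/mol, and eight of ten gaps move by no more than 1.2 kcal/mol; where the gap is called in electronic energy, in 99 pairs, the order holds in free energy in 81, turns in 1 and is too close to call in 17; this pair is among those counted.

When a further pair of the class is taken up, carry the gap over from electronic energy to free energy unchanged and allow 1.2 kcal/mol, which covers eight cases of ten; against a gap's 0.6 kcal/mol, a barrier's own median move is 12.2 kcal/mol: twice as much or more; none of these numbers says how accurate the harmonic treatment is.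

For this pair the gap's move is 1.3 kcal/mol: beyond the 1.2 kcal/mol that covers eight cases of ten; the order of the two is too close to call in electronic energy and called in free energy, with the cyclopropyl member the lower.

How often such an estimate holds was counted on some computed cases of the class; for further cases it may hold less often.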